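I have this reaction, `c1ccc([C:8]#[N+:3][CH2-:1])cc1.Clc1cccc([C:5]#[CH:4])c1>>Clc1cccc([C:5]2=[CH:4][CH2:1][N:3]=[C:8]2c2ccccc2)c1`: which bonds have to be made and broken, and what do I take from it for a further step of the same class?

Nothing has to break outright, and two bonds have to be made: C8-C5 and C1-C4. As drawn, from left to right, this step is a 1,3-dipolar cycloaddition of a nitrile ylide to an alkyne.

Start with the left side. In the nitrile ylide, C8 carries a phenyl ring and is triple-bonded to N3, which bears a formal positive charge. N3 is joined to C1, a methylene end with a formal negative charge. The alkyne partner is a benzene ring with a chlorine atom and an ethynyl group meta to each other. C5 is the alkyne carbon attached to that ring, and C4 is the terminal alkyne carbon, with one hydrogen.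

Now the right side. The product is one neutral molecule with no formal charges, built on a five-membered ring of four carbons and one nitrogen. The new bond C8-C5 joins the carbon bearing the phenyl ring to the carbon bearing the chlorophenyl ring, and these two rings stand on neighbouring ring atoms. The new bond C1-C4 joins the methylene carbon to the terminal alkyne carbon, and this places a ring methylene between N3 and C4. C5-C4, a triple bond in the alkyne, is a double bond in the product. The carbon-nitrogen triple bond of the ylide is drawn as a double bond in the product.

All energies are electronic energies in the gas phase; each reaction energy is taken between the separate, relaxed molecules of the two sides; the geometries come from B3LYP-D3(BJ)/def2-SVP and stay the same at both levels. From B3LYP/def2-SVP to B3LYP-D3(BJ)/def2-SVP this step's reaction energy goes from -81.7 kcal/mol to -91.5 kcal/mol; that is a shift of -9.8 kcal/mol. Over 296 counted steps of this class, the median shift is -7.3 kcal/mol, with eight of ten between -9.4 kcal/mol and -5.8 kcal/mol; among those counted, this step lies under that span. On a further step of the class, the reaction energy at B3LYP-D3(BJ)/def2-SVP is estimated as the one at B3LYP/def2-SVP less 7.3 kcal/mol, allowing 2.1 kcal/mol, that span's farthest reach from its median; what the margin covers is the shift's spread among the counted steps, not the error of either level. Worked on this step, -81.7 kcal/mol less 7.3 kcal/mol makes -89.0 kcal/mol; the calculation at B3LYP-D3(BJ)/def2-SVP has -91.5 kcal/mol; the difference, 2.5 kcal/mol, is outside the margin.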